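`C[N+:6]([B-:7](Cl)(Cl)[CH2:5][CH:1]=[CH2:2])=[CH2:9]`

I need to make C2-C9 and break C5-B7 in `C[N+:6]([B-:7](Cl)(Cl)[CH2:5][CH:1]=[CH2:2])=[CH2:9]>>C[N:6]([B:7](Cl)Cl)[CH2:9][CH2:2][CH:1]=[CH2:5]`. I read the left side. B7 carries two chlorines, N6 and the allyl chain through C5. N6 carries a methyl group, bears the positive charge and stands double to C9, while the negative charge sits on B7. On the right both charges are gone, and C2 is bonded to C9. So C1-C5 rises to a double bond, C2-C1 drops to a single bond, and N6-C9 drops to a single bond. Counting C2, C1, C5, B7, N6 and C9 round the path, I get a ring of six atoms. In the calculation that ring is a chair at the saddle point.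

The step drawn here, read from left to right, is a transfer of the allyl group from boron to the imine carbon within the adduct of an allylborane with an imine, over a ring of six, giving an aminoborane.

Two things are open. How high does the saddle point stand above the reactant? And when I say the barrier, which number do I mean?

Before any energy I fix the setting, unless another is named: electronic energy, ωB97M-V/def2-TZVP//B3LYP-D3(BJ)/def2-SVP, the gas phase, with a barrier measured from the reactant at its lowest located minimum. The calculation gives a barrier of 9.2 kcal/mol in electronic energy above the reactant at its lowest located minimum at ωB97M-V/def2-TZVP//B3LYP-D3(BJ)/def2-SVP in the gas phase.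

That is my starting number, and I now change the kind of energy. Zero-point energy is the vibrational energy a molecule keeps even in its lowest vibrational state. With that term included, I have a barrier of 9.6 kcal/mol in electronic energy with zero-point energy above the reactant at its lowest located minimum at ωB97M-V/def2-TZVP//B3LYP-D3(BJ)/def2-SVP in the gas phase. Enthalpy is next, and I write down a barrier of 8.8 kcal/mol in enthalpy above the reactant at its lowest located minimum at ωB97M-V/def2-TZVP//B3LYP-D3(BJ)/def2-SVP in the gas phase. Free energy brings me to a barrier of 10.8 kcal/mol in free energy (harmonic, 1 atm) above the reactant at its lowest located minimum at ωB97M-V/def2-TZVP//B3LYP-D3(BJ)/def2-SVP in the gas phase. The low modes get their own treatment in a barrier of 10.5 kcal/mol in free energy (low modes after Grimme, 1 atm) above the reactant at its lowest located minimum at ωB97M-V/def2-TZVP//B3LYP-D3(BJ)/def2-SVP in the gas phase. The standard state is the final setting to change, and the harmonic treatment then stands at a barrier of 10.8 kcal/mol in free energy (harmonic, 1 M) above the reactant at its lowest located minimum at ωB97M-V/def2-TZVP//B3LYP-D3(BJ)/def2-SVP in the gas phase. With the low modes treated as well, I reach a barrier of 10.5 kcal/mol in free energy (low modes after Grimme, 1 M) above the reactant at its lowest located minimum at ωB97M-V/def2-TZVP//B3LYP-D3(BJ)/def2-SVP in the gas phase.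

Now I hold the geometries still and change the level. The barrier in electronic energy above the reactant at its lowest located minimum in the gas phase, always with the saddle point and the minima on both sides as optimised at B3LYP-D3(BJ)/def2-SVP, comes to 6.4 kcal/mol at B3LYP-D3(BJ)/def2-SVP, 6.6 kcal/mol at B3LYP/6-31G(d), 8.6 kcal/mol at M06-2X/def2-TZVP, 4.1 kcal/mol at PBE0-D3(BJ)/def2-SVP and 9.2 kcal/mol at ωB97M-V/def2-TZVP.

I take the comparisons with the geometry's own level one at a time. To begin, set against B3LYP-D3(BJ)/def2-SVP, B3LYP/6-31G(d)//B3LYP-D3(BJ)/def2-SVP moves the barrier, counted from the reactant at its lowest located minimum, by 0.2 kcal/mol: the two values count as about the same; both barriers are in electronic energy in the gas phase. Then, set against B3LYP-D3(BJ)/def2-SVP, M06-2X/def2-TZVP//B3LYP-D3(BJ)/def2-SVP raises the barrier, counted from the reactant at its lowest located minimum, by 2.2 kcal/mol; both barriers are in electronic energy in the gas phase. And set against B3LYP-D3(BJ)/def2-SVP, PBE0-D3(BJ)/def2-SVP//B3LYP-D3(BJ)/def2-SVP lowers the barrier, counted from the reactant at its lowest located minimum, by 2.3 kcal/mol; both barriers are in electronic energy in the gas phase.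

I change the medium at the end. Going from the gas phase to a conductor-like polarizable continuum model of acetonitrile at B3LYP-D3(BJ)/def2-SVP, in electronic energy, raises the barrier, counted from the reactant at its lowest located minimum, by 1.7 kcal/mol. With the second model of that solvent, going from the gas phase to the SMD (solvation model based on density) continuum model of acetonitrile at B3LYP-D3(BJ)/def2-SVP, in electronic energy, raises the barrier, counted from the reactant at its lowest located minimum, by 1.5 kcal/mol. Now the other solvent: going from the gas phase to a conductor-like polarizable continuum model of toluene at B3LYP-D3(BJ)/def2-SVP, in electronic energy, moves the barrier, counted from the reactant at its lowest located minimum, by 0.9 kcal/mol: the two values count as about the same. And its second model: going from the gas phase to the SMD (solvation model based on density) continuum model of toluene at B3LYP-D3(BJ)/def2-SVP, in electronic energy, moves the barrier, counted from the reactant at its lowest located minimum, by 0.6 kcal/mol: the two values count as about the same.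

Where does the step lead? It ends at the aminoborane `C=CCCN(C)B(Cl)Cl`. I note a reaction energy of -20.8 kcal/mol in electronic energy between the minima at the two ends of the path at B3LYP-D3(BJ)/def2-SVP in the gas phase. I close with a reaction energy of -20.3 kcal/mol in electronic energy between the minima at the two ends of the path at ωB97M-V/def2-TZVP//B3LYP-D3(BJ)/def2-SVP in the gas phase.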